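One drawing, nothing else: `Cc1cc(OCC(=O)OC2(C)C[N:4](CCC[CH2:9][Br:7])C2)cc(C)c1Cc1ccc(O)c(C(C)C)c1>>Cc1cc(OCC(=O)OC2(C)C[N+:4]3(CCC[CH2:9]3)C2)cc(C)c1Cc1ccc(O)c(C(C)C)c1.[Br-:7]`. The change drawn is a ring closure in which an amine displaces bromide from its own chain. The forecaster thought about charge before anything else.

I check the drawing against that thought. The reactant is neutral and holds a ring of four atoms with one nitrogen in it. The product is a cation with a second ring, of five atoms, beside a bromide anion. N4 carries a chain of four carbons, and C9 at its far end bears Br7. So N4-C9 forms and C9-Br7 breaks.

Now the forecaster's case, step by step. The forecaster reasoned that the main cost would be charge separation in the gas phase. It reasoned that a neutral molecule would have to become a cation and an anion with nothing around to stabilise the developing charges. That cost should push the barrier up. The forecaster thought proximity would help the five-membered closure. It judged that hindrance at the primary carbon C9 would be small. The forecaster expected the large aromatic and ester portion to be remote from the reacting centre. It argued that weak contacts with the departing bromide should lower the barrier slightly.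

The forecaster expected C9-Br7 to be stretched at the saddle point and N4-C9 to be clearly developed there. It reasoned that the short tether would keep N4, C9 and Br7 from lining up straight. The forecaster concluded that N4-C9 would stay slightly long because the ring constraint would hamper the approach.

I commit to those expectations and turn to the calculation.

Behind both energies and geometries stands OrbMol v2, which is a neural network potential. The measure is gas-phase electronic energy, from the minimum at the start of the path.

How high does the barrier lie? The calculation shows a 24.6 kcal/mol barrier. The blind forecast of 22.0 kcal/mol for the barrier ended up 2.6 kcal/mol too low. I compare the two sides of the step and write down a reaction energy of -3.6 kcal/mol from start to end of the path, the products staying together as an ion pair. The path was followed from a single initial conformer.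

Then the new bond. I look at it and see an N4-C9 distance of 2.02 Å in the transition structure. The guess of 2.05 Å for N4-C9 was 0.03 Å too long. GFN2-xTB gave the Wiberg bond orders. That bond shows a bond order of 0.32 for N4-C9 at the transition state. I also note N4-C9 of length 1.50 Å at the path's end.

Now the bond that breaks. I begin with C9-Br7 of length 1.95 Å at the start of the path. Beside it I set a bond order of 0.56 for C9-Br7 at the transition state. I write down a C9-Br7 distance of 2.49 Å in the transition state. The forecast of 2.50 Å for C9-Br7 ended up 0.01 Å too long. The potential approximates ωB97M-V/def2-TZVPD.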